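Let us put the cyano member on the board and read the groups off it: `CO[B:8](OC)[C@@H:2]1[CH:9]=[CH:3][CH:6]=[C:5]1C#N>>CO[B:8](OC)[C@:5]1(C#N)[CH:2]=[CH:9][CH:3]=[CH:6]1`. Both sides of the drawing hold a five-membered ring. In the reactant the dimethoxyboryl group sits on C2, and the cyano group sits on the neighbouring ring carbon, C5. We see B8-C5 form and B8-C2 break in the same step. Around the ring, C2-C9 and C6-C3 rise to double bonds, while C5-C6 and C3-C9 drop to single bonds. Now we write the second member beside it, `CO[B:8](OC)[C@H:2]1[CH:9]=[CH:3][CH:6]=[C:5]1c1ccncc1`, which carries a 4-pyridyl group on C5 in place of the cyano group. The change stands directly on an atom that gains a bond.

What would we look for from these structures alone? The forecaster pictured the boron bridging C2 and C5. It reasoned that boron's empty orbital would pull electron density toward itself. The bridged carbons would then take on partial anionic character. A group on C5 that stabilises that density should ease the shift. The cyano group, compact and linear, should stabilise the developing charge and offer the incoming boron essentially no resistance. The forecaster thought the pull of the 4-pyridyl group would be diluted across its ring. That ring would also have to twist as the boron approaches. The forecaster judged that the conjugation lost from each reactant would roughly cancel between the two. It expected the cyano member to have the lower barrier, and it guessed how wide the gap would be.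

Energies are given in electronic energy at ωB97M-V/def2-TZVP//B3LYP-D3(BJ)/def2-SVP in the gas phase, unless something else is named, and a barrier is counted from the reactant at its lowest located minimum. On the ordering of the two members, the blind forecast that the cyano member would have the lower barrier holds: the barrier in electronic energy above the reactant at its lowest located minimum at ωB97M-V/def2-TZVP//B3LYP-D3(BJ)/def2-SVP in the gas phase for the cyano member, 18.3 kcal/mol, is lower than that for the 4-pyridyl member, 20.2 kcal/mol. The blind forecast of 2.0 kcal/mol for the gap by which the cyano member would lie below the other, both barriers taken in electronic energy above the reactant at its lowest located minimum at ωB97M-V/def2-TZVP//B3LYP-D3(BJ)/def2-SVP in the gas phase, came out 0.1 kcal/mol too large, which counts as a hit.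

For the swap on C5, the barrier in electronic energy above the reactant at its lowest located minimum at ωB97M-V/def2-TZVP//B3LYP-D3(BJ)/def2-SVP in the gas phase of the cyano member lies 1.9 kcal/mol below that of the 4-pyridyl member.

Now we turn to the two saddle points, one member at a time. We ask about B8-C5, on the carbon that carries the change, and then about B8-C2. B8-C5 at the transition state of the cyano member, 1.82 Å, is shorter than B8-C2, 1.87 Å. Turning to the other member, B8-C5 at the transition state of the 4-pyridyl member, 1.82 Å, and B8-C2, 1.85 Å, are about the same. Next we want to know how far these bonds have come. Bond orders are Wiberg bond orders in the IAO basis, at B3LYP-D3(BJ)/def2-SVP. With the two members side by side, the two members are about the same in the B8-C5 distance, the B8-C2 distance, the share of its change in bond order that B8-C5 has made and the share of its change in bond order that B8-C2 has made, all at the transition state. As for the place of the saddle point along the path, the transition state is central in both members.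

Where does the step end? The reaction energy in electronic energy between the separate, relaxed molecules of the two sides at ωB97M-V/def2-TZVP//B3LYP-D3(BJ)/def2-SVP in the gas phase for the 4-pyridyl member, 8.4 kcal/mol, is higher than that for the cyano member, 6.8 kcal/mol. We finish with one more comparison, using the energies of the geometry level itself: the barrier in electronic energy above the reactant at its lowest located minimum at B3LYP-D3(BJ)/def2-SVP in the gas phase for the 4-pyridyl member, 21.9 kcal/mol, is higher than that for the cyano member, 18.9 kcal/mol.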